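The case opens with the drawn reaction: `O=C1CCN(CCC[C:7]#[CH:6])C(=O)C1.COc1ccc([N:5]=[N+:1]=[N-:8])cc1>>COc1ccc(-[n:5]2[c:7](CCCN3CCC(=O)CC3=O)[cH:6][n:8][n:1]2)cc1`. The substrate carries its triple bond between C6 and C7. C6 bears a hydrogen, and C7 bears a three-carbon chain that runs to the nitrogen of a six-membered ring with two carbonyl groups. In the anisyl azide, N5 is bonded to the anisyl ring, N1 is the central nitrogen and N8 is the terminal one. In the product, C6-N8 and C7-N5 are new bonds, and the atoms N5, N1, N8, C6 and C7 make up the triazole ring. The anisyl group stands on N5 and the chain stands on C7, so the two groups sit on neighbouring ring atoms.

As drawn, the step is a cycloaddition of an azide to a terminal alkyne that gives the 1,5-triazole.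

The forecaster was given the structures, the changing bonds, the method and what was asked, but no number. The forecaster judged that the dione ring sat too distant along the chain to affect the alkyne electronically. It thought the ring would matter only by helping to bind the partners. The forecaster judged the alkyne unactivated and the azide slightly richer in electrons, and it concluded that neither partner would get help from a polar interaction. It expected the main cost to lie in bending the azide and the alkyne. The forecaster reasoned that the energy binding the two partners would add to the barrier. It expected a further small cost from the aryl group and the alkyl chain coming close. For the transition state, the forecaster reasoned that the terminal carbon C6 could approach the unsubstituted end of the azide closely. It expected C6-N8 to be the shorter of the two new bonds. The forecaster reasoned that C7-N5 would join two substituted centres. It expected repulsion between the aryl group and the chain to hold that bond back, and it expected C7-N5 to be the longer one.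

The energies and structures stem from the neural network potential OrbMol v2. The potential was built to copy ωB97M-V/def2-TZVPD. A small network trained on related steps at the potential's target DFT level corrected geometries and energies alike. Gas-phase electronic energy is meant, measured from the complex of both partners.

The calculation arrives at a 24.4 kcal/mol barrier. The blind guess of 24.5 kcal/mol for the barrier lies 0.1 kcal/mol over the calculated value. For the step as a whole, the computed energies give a -66.7 kcal/mol reaction energy, between the two end minima. A single arrangement and conformer of the partners was followed, and a lower one may exist.

The geometry comes next. GFN2-xTB provided charges and Wiberg bond orders. The alkyne unit shows a bond order of 2.56 for C6-C7 at the transition state. The azide unit shows a bond order of 1.46 for N5-N1, beside a bond order of 2.03 for N1-N8. The two new bonds stand at a bond order of 0.31 for C6-N8 and a bond order of 0.23 for C7-N5. In the product, the triazole ring has C6-N8 of length 1.36 Å at the product end and C7-N5 measuring 1.36 Å at the path's end.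

The optimised transition state has C6-N8 measuring 2.07 Å at the saddle. The forecast of 2.07 Å for C6-N8 is exactly the calculated value. Between the substituted carbon and the aryl-bearing nitrogen, one finds C7-N5 of length 2.18 Å at the saddle. The guess of 2.27 Å for C7-N5 is 0.09 Å longer than the calculated value.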